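`COc1ccc(C[C@H]2COc3ccc(C)cc3[C:1]2=[O:4])cc1.[RuH2:3]<-1<-2(<-[C-]#[O+])<-[NH:5](CC[P]1(C)C)CC[P]2(C)C`

Both sides of this step keep the skeleton of the ketone: a six-membered ring holding one ring oxygen, fused to a benzene ring with a methyl group, and carrying a methoxybenzyl group on the carbon next to C1. That carbon keeps its drawn configuration, and Ru3 keeps its ligands and its other hydrogen. The step is drawn as `COc1ccc(C[C@H]2COc3ccc(C)cc3[C:1]2=[O:4])cc1.[RuH2:3]<-1<-2(<-[C-]#[O+])<-[NH:5](CC[P]1(C)C)CC[P]2(C)C>>COc1ccc(C[C@H]2COc3ccc(C)cc3[C@H:1]2[O-:4])cc1.[RuH+:3]<-1<-2(<-[C-]#[O+])<-[P](CC[NH:5]2CC[P]1(C)C)(C)C`. The origin of the geometries and energies is a neural network potential named OrbMol v2. An arrow in the drawing is a bond whose two electrons come from the ligand. The step is a hydride transfer from ruthenium to a carbonyl carbon, which gives an ion pair. At the start Ru3 bears carbon monoxide and an amine pincer with two dimethylphosphino arms, and the pincer closes two five-membered rings through the metal. As the drawing has it, C1-H3 forms, and Ru3-H3 breaks. The atoms C1 and O4 share a double bond in the first drawing and a single bond in the second. The second drawing places the negative charge on O4 and the positive charge on Ru3, and it gives C1 a defined configuration of its own.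

The drawing leaves several matters open. Do the ketone and the metal complex already sit together before H3 moves? How far has H3 travelled at the saddle point, and does it travel on a straight line? Does O4 already reach H5 there, and does H5 go over to O4? Does H3 lose all contact with Ru3 at the end, and do the two ions drift apart?

No bond lengths are given for the start and the end, as too few were checked. At the start the two molecules lie together as a single complex. Take the moving hydrogen first. C1-H3 reads 1.59 Å in the transition state, and Ru3-H3 comes to 1.75 Å in the transition structure. The angle Ru3-H3-C1 is 144° in the transition state. Then turn to the contact between the amine and the carbonyl. O4···H5 is 2.01 Å in the transition state, and N5-H5 is 1.03 Å at the transition state. The angle N5-H5-O4 is 144° in the transition structure. The bonds flanking these contacts complete the picture. At the saddle point O4-C1 is 1.25 Å, and Ru3-N5 is 2.18 Å in the transition state. The last drawing answers the remaining questions. At the end H3 still bridges to Ru3, though no bond is drawn. At the end H5 is still on N5 and holds O4, and the two ions lie together as a pair.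

The energies close the walk, and their terms come first. OrbMol v2 was fitted to ωB97M-V/def2-TZVPD; a small network taught at that level on similar steps corrected the electronic energies. The electronic energies include no zero-point energy, and a hydrogen moves in this step. Barriers count from the starting minimum, in gas-phase electronic energy. From there the step crosses a 7.9 kcal/mol barrier. The barrier counts from a single arrangement and conformer of the partners, and a lower one may exist. The second minimum sits 5.0 kcal/mol above the first. The ion pair then has a return barrier of 2.9 kcal/mol. One barrier of the step, forward or back, lies near the error of the method. The other steps of the cycle were left out.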